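`CC(=O)O/[CH:9]=[CH:1]/[CH:8]=[CH:6]/C.FC(F)C[CH:2]=[O:4]`

Let us start with what sits on the reacting atoms. C9 carries the acetoxy group through its oxygen, and C6 at the far end of the chain carries a methyl group. C1 and C8 lie between them and carry only hydrogen. On the other molecule C2 is the aldehyde carbon, doubly bonded to O4, and it bears a difluoroethyl group with both fluorines on the outer carbon.

We write the step on the board: `CC(=O)O/[CH:9]=[CH:1]/[CH:8]=[CH:6]/C.FC(F)C[CH:2]=[O:4]>>CC(=O)O[C@@H:9]1[CH:1]=[CH:8][C@H:6](C)[O:4][C@H:2]1CC(F)F`. As drawn, from left to right, this step is a hetero-Diels-Alder reaction of a diene with a heterodienophile.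

Reading the drawing, C9-C2 forms and C6-O4 forms. C9-C1, C8-C6 and C2-O4 each drop to a single bond, while C1-C8 rises to a double bond. The product ring holds six atoms: C9, C1, C8, C6, O4 and C2.

How hard should this be from the structures alone? The forecaster reasoned that the acetoxy oxygen would enrich the diene and that the fluorines would sharpen C2 as an electrophile. It reasoned that the most nucleophilic end of the diene would be C6. The forecaster thought that joining C9 to C2 would work against that polarisation and cost some barrier. It argued that an aldehyde would be a reluctant partner without an acid catalyst. The forecaster expected both costs to show in the barrier. For the overall energy, the forecaster reasoned that trading three pi bonds for two sigma bonds and one pi bond should release energy. It thought that the strong carbonyl pi bond would trim that release.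

Now we need numbers, and with them a convention: the level is ωB97M-V/def2-TZVP//B3LYP-D3(BJ)/def2-SVP in the gas phase, the energies are given in electronic energy and a barrier is counted from the separated molecules, unless something else is named. The transition state computed for this step is the exo one. The calculation gives a barrier of 22.3 kcal/mol in electronic energy above the separated molecules at ωB97M-V/def2-TZVP//B3LYP-D3(BJ)/def2-SVP in the gas phase. As for that climb, the blind forecast of 29.0 kcal/mol for the barrier in electronic energy above the separated molecules at ωB97M-V/def2-TZVP//B3LYP-D3(BJ)/def2-SVP in the gas phase proved 6.7 kcal/mol too high.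

Now we keep the saddle point and change the kind of energy. With zero-point energy included we write a barrier of 24.2 kcal/mol in electronic energy with zero-point energy above the separated molecules at ωB97M-V/def2-TZVP//B3LYP-D3(BJ)/def2-SVP in the gas phase. The enthalpy of activation is the enthalpy of the saddle point minus that of the separated molecules, so it carries the zero-point and thermal terms of both. On the board that entry becomes a barrier of 23.4 kcal/mol in enthalpy above the separated molecules at ωB97M-V/def2-TZVP//B3LYP-D3(BJ)/def2-SVP in the gas phase. Free energy with harmonic modes brings a barrier of 37.0 kcal/mol in free energy (harmonic, 1 atm) above the separated molecules at ωB97M-V/def2-TZVP//B3LYP-D3(BJ)/def2-SVP in the gas phase. Treating the low modes after Grimme, we have a barrier of 38.3 kcal/mol in free energy (low modes after Grimme, 1 atm) above the separated molecules at ωB97M-V/def2-TZVP//B3LYP-D3(BJ)/def2-SVP in the gas phase. Changing the standard state, we note a barrier of 35.1 kcal/mol in free energy (harmonic, 1 M) above the separated molecules at ωB97M-V/def2-TZVP//B3LYP-D3(BJ)/def2-SVP in the gas phase and a barrier of 36.4 kcal/mol in free energy (low modes after Grimme, 1 M) above the separated molecules at ωB97M-V/def2-TZVP//B3LYP-D3(BJ)/def2-SVP in the gas phase.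

Next comes the level of theory, where with the saddle point and the minima on both sides kept as optimised at B3LYP-D3(BJ)/def2-SVP, the barrier in electronic energy above the separated molecules in the gas phase comes to 17.5 kcal/mol at B3LYP-D3(BJ)/def2-SVP, 23.1 kcal/mol at M06-2X/def2-TZVP, 21.1 kcal/mol at ωB97X-D/def2-SVP, 24.2 kcal/mol at ωB97X-D/def2-TZVP and 22.3 kcal/mol at ωB97M-V/def2-TZVP. We mark each shift beside its entry. On the double-zeta basis, set against B3LYP-D3(BJ)/def2-SVP, ωB97X-D/def2-SVP//B3LYP-D3(BJ)/def2-SVP raises the barrier, counted from the separated molecules, by 3.6 kcal/mol; both barriers are in electronic energy in the gas phase. With the same functional on the triple-zeta basis, set against B3LYP-D3(BJ)/def2-SVP, ωB97X-D/def2-TZVP//B3LYP-D3(BJ)/def2-SVP raises the barrier, counted from the separated molecules, by 6.7 kcal/mol; both barriers are in electronic energy in the gas phase. For the remaining functional, set against B3LYP-D3(BJ)/def2-SVP, M06-2X/def2-TZVP//B3LYP-D3(BJ)/def2-SVP raises the barrier, counted from the separated molecules, by 5.6 kcal/mol; both barriers are in electronic energy in the gas phase.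

Where does the step lead? We write down a reaction energy that comes to -26.3 kcal/mol in electronic energy between the minima at the two ends of the path at ωB97M-V/def2-TZVP//B3LYP-D3(BJ)/def2-SVP in the gas phase. We also note a reaction energy that comes to -21.2 kcal/mol in electronic energy between the minima at the two ends of the path at B3LYP-D3(BJ)/def2-SVP in the gas phase. The two sides give a reaction energy that comes to -30.1 kcal/mol in electronic energy between the separate, relaxed molecules of the two sides at ωB97M-V/def2-TZVP//B3LYP-D3(BJ)/def2-SVP in the gas phase. The blind forecast of -16.0 kcal/mol for the reaction energy in electronic energy between the separate, relaxed molecules of the two sides at ωB97M-V/def2-TZVP//B3LYP-D3(BJ)/def2-SVP in the gas phase proved 14.1 kcal/mol too high.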